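Look at the step as drawn, and at which groups sit on the reacting atoms: `CC(=O)O/[CH:6]=[CH:7]/[C:8](C)=[CH2:4].O=C[CH:2]=[CH2:9]>>CC(=O)O[C@H:6]1[CH:7]=[C:8](C)[CH2:4][C@@H:2](C=O)[CH2:9]1`. On the left, C6 carries the acetoxy group, and C8, next to the methylene end C4, carries a methyl group. On the right, C2 carries the formyl group and C9 is a plain methylene end. What has to change? C4-C2 and C6-C9 form as new bonds, C4-C8, C7-C6 and C2-C9 each drop to a single bond, and C8-C7 rises to a double bond. The product has a carbocycle of six atoms. As drawn, from left to right, this step is a Diels-Alder reaction.

The saddle point of this step is endo, and the reacting atoms form a ring of six atoms there. It was optimised at B3LYP-D3(BJ)/def2-SVP, as were the minima on both sides, and every other level you meet today is a single point on those geometries. How high is the barrier, and how far does the number differ from level to level?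

What follows is electronic energy at B3LYP-D3(BJ)/def2-SVP in the gas phase, with each barrier counted from the separated molecules, wherever nothing else is named. Here the calculation gives a barrier of 8.4 kcal/mol at B3LYP-D3(BJ)/def2-SVP in the gas phase, in electronic energy, above the separated molecules. Over the whole step you have a reaction energy of -45.8 kcal/mol at B3LYP-D3(BJ)/def2-SVP in the gas phase, in electronic energy, between the separate, relaxed molecules of the two sides.

Now keep the functional and swap the basis set. What do you get? You read a barrier of 8.3 kcal/mol at B3LYP-D3(BJ)/6-31G(d)//B3LYP-D3(BJ)/def2-SVP in the gas phase, in electronic energy, above the separated molecules, and for the whole step a reaction energy of -45.6 kcal/mol at B3LYP-D3(BJ)/6-31G(d)//B3LYP-D3(BJ)/def2-SVP in the gas phase, in electronic energy, between the separate, relaxed molecules of the two sides. In electronic energy in the gas phase, the change from B3LYP-D3(BJ)/def2-SVP to B3LYP-D3(BJ)/6-31G(d)//B3LYP-D3(BJ)/def2-SVP moves the barrier, counted from the separated molecules, by 0.1 kcal/mol: the two values count as about the same.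

Next, take another functional with that same basis set. On the same geometries you get a barrier of 10.8 kcal/mol at M06-2X/6-31G(d)//B3LYP-D3(BJ)/def2-SVP in the gas phase, in electronic energy, above the separated molecules. The step itself comes to a reaction energy of -51.3 kcal/mol at M06-2X/6-31G(d)//B3LYP-D3(BJ)/def2-SVP in the gas phase, in electronic energy, between the separate, relaxed molecules of the two sides. In electronic energy in the gas phase, the change from B3LYP-D3(BJ)/def2-SVP to M06-2X/6-31G(d)//B3LYP-D3(BJ)/def2-SVP raises the barrier, counted from the separated molecules, by 2.4 kcal/mol.

And with a different basis set on that functional? You now have a barrier of 13.0 kcal/mol at M06-2X/6-311+G(d,p)//B3LYP-D3(BJ)/def2-SVP in the gas phase, in electronic energy, above the separated molecules, along with a reaction energy of -47.0 kcal/mol at M06-2X/6-311+G(d,p)//B3LYP-D3(BJ)/def2-SVP in the gas phase, in electronic energy, between the separate, relaxed molecules of the two sides. In electronic energy in the gas phase, the change from B3LYP-D3(BJ)/def2-SVP to M06-2X/6-311+G(d,p)//B3LYP-D3(BJ)/def2-SVP raises the barrier, counted from the separated molecules, by 4.6 kcal/mol.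

One level remains, a third functional on the basis set of the geometry. There you find a barrier of 6.5 kcal/mol at PBE0-D3(BJ)/def2-SVP//B3LYP-D3(BJ)/def2-SVP in the gas phase, in electronic energy, above the separated molecules, and for the whole step a reaction energy of -55.6 kcal/mol at PBE0-D3(BJ)/def2-SVP//B3LYP-D3(BJ)/def2-SVP in the gas phase, in electronic energy, between the separate, relaxed molecules of the two sides. In electronic energy in the gas phase, the change from B3LYP-D3(BJ)/def2-SVP to PBE0-D3(BJ)/def2-SVP//B3LYP-D3(BJ)/def2-SVP lowers the barrier, counted from the separated molecules, by 1.9 kcal/mol.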